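`C[Si](C)(C)[CH2:2][c:3]1[n:6][o:5][c:8](=O)[o:9]1>>C[Si](C)(C)[CH2:2][N:6]=[C:3]=[O:9].O=[C:8]=[O:5]`

`CC[CH2:2][c:3]1[n:6][o:5][c:8](=O)[o:9]1>>CC[CH2:2][N:6]=[C:3]=[O:9].O=[C:8]=[O:5]`

Read from left to right, both reactions drawn here are of one class: each is a loss of carbon dioxide from a dioxazolone to an isocyanate (the Lossen type).

Both reactions start from the same five-membered ring, and its atoms run C3, N6, O5, C8, O9 and back to C3. C8 carries a carbonyl oxygen outside the ring, and C3 carries the side chain through its methylene carbon, C2. The bond changes are the same in the (trimethylsilyl)methyl member and the propyl member. One bond forms, C2-N6, and three break: C2-C3, N6-O5 and C8-O9. C3-O9 rises to a double bond, and O5-C8 rises to a double bond as well. The ring is gone at the end, and two molecules come out of each reaction: carbon dioxide, made of C8, O5 and the carbonyl oxygen, and an isocyanate with N6, C3 and O9 in a row on C2. The one change between the members is the group on C3. In the (trimethylsilyl)methyl member, C2 bears a silicon atom with three methyl groups; in the propyl member, C2 bears an ethyl chain. C2 itself gains a bond and loses one, and the difference sits directly next to that reacting atom.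

The geometries come from B3LYP-D3(BJ)/def2-SVP for both levels; at 1.0 kcal/mol or less a gap counts as too close to call; the kind of energy and the medium stay the same throughout: electronic energy, in the gas phase; both members' barriers are counted from the reactant at its lowest located minimum.

The (trimethylsilyl)methyl member comes to a barrier of 45.6 kcal/mol at M06-2X/def2-TZVP, the propyl member to one of 47.1 kcal/mol: the (trimethylsilyl)methyl member has the lower barrier, by 1.5 kcal/mol.

At ωB97M-V/def2-TZVP, the (trimethylsilyl)methyl member has a barrier of 41.8 kcal/mol and the propyl member one of 43.2 kcal/mol: the (trimethylsilyl)methyl member has the lower barrier, by 1.4 kcal/mol.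

Between M06-2X/def2-TZVP and ωB97M-V/def2-TZVP the two barriers move by -3.8 kcal/mol (the (trimethylsilyl)methyl member) and -3.9 kcal/mol (the propyl member); with its sign, as the propyl member's barrier less the (trimethylsilyl)methyl member's, the gap reads +1.5 kcal/mol and then +1.4 kcal/mol: a move of 0.1 kcal/mol.

Among 269 counted pairs that 190 reactions of the class form, a single barrier moves by a median of 4.6 kcal/mol, the gap of a pair by a median of 0.1 kcal/mol, signs left aside; eight of ten gaps stay within 0.2 kcal/mol; counted over the 44 pairs whose gap is called at M06-2X/def2-TZVP: the same order at ωB97M-V/def2-TZVP in 42, the other order in none, too close to call in 2; this pair is one of those counted.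

As for a further pair of this class, the gap at M06-2X/def2-TZVP stands for the gap at ωB97M-V/def2-TZVP, give or take 0.2 kcal/mol in eight cases of ten; against a gap's 0.1 kcal/mol, a barrier's own median move is 4.6 kcal/mol: twice as much or more; these numbers leave aside how near either level comes to the truth.

With 0.1 kcal/mol, the move of this pair's gap lies within the allowance of 0.2 kcal/mol; the pair's order holds: the (trimethylsilyl)methyl member has the lower barrier at M06-2X/def2-TZVP and at ωB97M-V/def2-TZVP.

How often such an estimate holds was counted on some computed cases of the class; for further cases it may hold less often.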